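Start with what is actually drawn, and with nothing else: `COC[N:1]=[N+:3]=[N-:2].C/[CH:6]=[CH:5]/[N+](=O)[O-]>>COC[N:1]1[N:3]=[N:2][C@@H:5]([N+](=O)[O-])[C@@H:6]1C`. On the left, N1 carries a methylene that bears a methoxy group, N3 is the middle atom of the chain with a formal positive charge, and N2 stands at the open end with a formal negative charge. On the right, C5 bears the nitro group, C6 bears a methyl group, and the two carbons share a double bond. The labels pair the atoms off: N1 goes to C6, the carbon with the methyl group, and N2 goes to C5, the carbon with the nitro group.

The step drawn here, read from left to right, is a 1,3-dipolar cycloaddition of an azide to an alkene.

The product as drawn holds a five-membered ring. Two bonds form, N1-C6 and N2-C5, and C6-C5 and N1-N3 each drop to a single bond. N3 gains no new partner in the drawing: it stays between N1 and N2 and becomes a ring atom. The methylene on N1, the nitro group on C5 and the methyl group on C6 stay attached to those atoms, now as substituents on the ring.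

A drawing is a claim about connections. Distances and heights lie outside it, and they need their terms stated. For what comes now, unless something else is named, an energy here is an electronic energy at B3LYP-D3(BJ)/def2-SVP in the gas phase and a barrier is counted from the complex of the two partners, and the bond orders are of Wiberg's kind, in the IAO basis.

Now the atoms themselves: how far apart are N1 and C6, and N2 and C5, near the start of the stretch? Once 2% of the stretch of the path in which the bonds change lies behind, the electronic energy at B3LYP-D3(BJ)/def2-SVP in the gas phase has come to 7.2 kcal/mol above the complex of the two partners; N1-C6 measures 2.45 Å (bond order 0.08), N2-C5 measures 2.72 Å (0.04).

The atoms to watch stay the same, N1, C6, N2 and C5, and the scrutiny turns to the top of the climb. Where does the transition state lie? The transition state is reached at 46% of the stretch of the path in which the bonds change. How high does that point stand? The calculation puts it at a 16.6 kcal/mol barrier in electronic energy above the complex of the two partners at B3LYP-D3(BJ)/def2-SVP in the gas phase. Beside it stands a 20.7 kcal/mol barrier in electronic energy above the complex of the two partners at ωB97M-V/def2-TZVP//B3LYP-D3(BJ)/def2-SVP in the gas phase.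

Is this transition state early or late? At the transition state the two forming bonds stand, on average, at 36% of their change in bond order; under 40% counts as early and over 60% as late, so it is early; the per cent of the stretch measures something else, the place on the way. The path runs in one stage.

On the other side of the transition state, what do N1-C6 and N2-C5 measure? Once 50% of the stretch of the path in which the bonds change lies behind, the electronic energy at B3LYP-D3(BJ)/def2-SVP in the gas phase has come to 16.4 kcal/mol above the complex of the two partners; N1-C6 measures 1.99 Å (bond order 0.44), N2-C5 measures 2.18 Å (0.35).

The path goes on beyond the point at 50% of that stretch: the energy there is still 34.9 kcal/mol above the minimum at the product end of the path. The balance comes to a reaction energy of -18.5 kcal/mol in electronic energy between the minima at the two ends of the path at B3LYP-D3(BJ)/def2-SVP in the gas phase.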